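`C=C[C:4]#[N+:2][O-:8].COC(=O)[C:5]#[C:3]C(F)(F)F`

For the step below, how far along its path does the saddle point lie, how does that go with the reaction energy, and does this step go with its class?

As drawn, a vinyl group sits on C4 of the one reactant, while a methyl ester group sits on C5 and a trifluoromethyl group on C3 of the other: `C=C[C:4]#[N+:2][O-:8].COC(=O)[C:5]#[C:3]C(F)(F)F>>C=C[c:4]1[n:2][o:8][c:5](C(=O)OC)[c:3]1C(F)(F)F`. As drawn, from left to right, this step is a 1,3-dipolar cycloaddition of a nitrile oxide to an alkyne.

The nitrile oxide `C=C[C:4]#[N+:2][O-:8]` has a chain of three reacting atoms. C4 is joined to N2 by a triple bond, N2 carries the formal positive charge, and O8, joined to N2 by a single bond, carries the formal negative charge. O8 has N2 as its sole neighbour. The vinyl group brings its carbon-carbon double bond directly next to C4, which has N2 and the vinyl carbon as its two neighbours.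

The alkyne `COC(=O)[C:5]#[C:3]C(F)(F)F` has a triple bond between C3 and C5, and neither of these carbons bears a hydrogen. On C5 stands the carbonyl carbon of the ester group, which in turn carries the methoxy group. On C3 stands the carbon of the trifluoromethyl group, with its three fluorines.

Two new bonds are drawn. C4-C3 forms between the nitrile oxide carbon and the alkyne carbon with the trifluoromethyl group. O8-C5 forms between the oxygen and the alkyne carbon with the ester group. No bond breaks as drawn. C4-N2 and C3-C5, triple bonds in the reactants, stand as ring bonds in the product, and N2-O8 stays between the same two atoms.

The product `C=C[c:4]1[n:2][o:8][c:5](C(=O)OC)[c:3]1C(F)(F)F` has a ring of five atoms, read round as C4, N2, O8, C5 and C3, and back to C4. Each of the three ring carbons keeps its group: the vinyl group on C4, next to N2 and C3; the ester group on C5, next to O8 and C3; the trifluoromethyl group on C3, between C4 and C5. N2 and O8 bear no group.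

At the saddle point the reacting atoms C4, N2, O8, C5 and C3 form a ring of five atoms.

Energies are electronic, at B3LYP-D3(BJ)/def2-SVP in the gas phase, counted from the complex of the two partners; how far a bond has come means the share made of its change in Wiberg bond order between the path's two ends. The step has a barrier of 13.6 kcal/mol and a reaction energy of -76.2 kcal/mol. The saddle point in numbers: C4-C3 2.22 Å (bond order 0.27) and O8-C5 2.31 Å (bond order 0.19). At the saddle point the two forming bonds have come 19% of their way on the mean; its class, 118 steps computed alike, has a median of 18%, with eight of ten from 16% to 20%: this step lies at the upper edge of that span, within a point of its end. Halved at the median of their reaction energies, -76.2 kcal/mol, these steps show a median of 17% at the saddle points of the more downhill half and of 19% in the other half: in this class the bonds have come less far at the saddle points of the more downhill steps; this step is of the more downhill half. Three classes, computed alike and ordered by their median reaction energies, each with that median and, behind it, the median of how far the bonds have come at its saddle points: this step's own class, 118 steps: -76.2 kcal/mol, 18%; 37 steps of the kind a transfer of two hydrogens from formic acid to an imine, drawn as one step: -17.3 kcal/mol, 50%; 90 steps of the kind a retro-Diels-Alder loss of an alkyne from a 7-oxanorbornadiene to a furan: +11.2 kcal/mol, 60%. A next step of this step's class has 2 points to allow for around the class's median: eight of ten or more of its steps keep within that; less far the more downhill that next step is.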